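Reading `N#Cc1cccc([C:7]2=[C:2](C#N)[C:8](=[O:5])[C:1](=[O:9])[O:6]2)c1>>N#Cc1cccc([C:7]([C:2](C#N)=[C:8]=[O:5])=[O:6])c1.[C-:1]#[O+:9]` from the left, a cyano group sits on C2, and a phenyl ring sits on C7 and carries a second cyano group in the meta position. The step drawn here, read from left to right, is a loss of carbon monoxide from a furan-2,3-dione to an alpha-oxoketene. The reactant `N#C[C:2]1=[C:7](c2cccc(C#N)c2)[O:6][C:1](=[O:9])[C:8]1=[O:5]` is a five-membered ring of O6, C1, C8, C2 and C7. C7 and C2 share the carbon-carbon double bond of that ring. C8 bears the carbonyl oxygen O5. C1 bears the carbonyl oxygen O9 and is bonded to both C8 and the ring oxygen O6. None of the five ring atoms carries a hydrogen. Two bonds break, O6-C1 and C1-C8, and both belong to C1. No new bond forms. C1 leaves with O9 as `[C-:1]#[O+:9]`, drawn with a formal negative charge on C1 and a formal positive charge on O9. The double bond C1-O9 of the reactant is the triple bond of carbon monoxide in this product. O6-C7 rises to a double bond, and C7 becomes a ketone carbon bearing the cyanophenyl ring. C2-C7 drops to a single bond. C8-C2 rises to a double bond, and C2, C8 and O5 make up the ketene unit, with the cyano group on C2. The second product is the open chain `N#CC(=C=O)C(=O)c1cccc(C#N)c1`. Every barrier here is an electronic energy at B3LYP-D3(BJ)/def2-SVP; every barrier is taken from the reactant at its lowest located minimum; a solvent model enters by single points alone, on the geometries optimised in the gas phase. For this step a barrier of 31.2 kcal/mol in the gas phase stands beside one of 32.6 kcal/mol in a conductor-like polarizable continuum model of toluene; that makes a shift of +1.4 kcal/mol. Across the 368 steps counted in this class, the shift of the barrier has +1.7 kcal/mol as its median and +0.9 kcal/mol to +2.0 kcal/mol as the span of eight in ten; this step belongs to those counted and lies within that span. Where a further step of this class comes in, to get the barrier in the conductor-like model of toluene, add 1.7 kcal/mol to the one in the gas phase; the margin on that is 0.8 kcal/mol, the farthest that the span runs from its median; the margin is on the shift alone, not on how true the continuum model is. On the present step 31.2 kcal/mol plus 1.7 kcal/mol comes out at 32.9 kcal/mol, beside 32.6 kcal/mol computed in the conductor-like model of toluene, so that 0.3 kcal/mol lies between the two, inside the margin; had nothing been added, 1.4 kcal/mol would lie between the two.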